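`FC(F)(F)[C:8]1=[C:3](C(F)(F)F)[C@:9]2(c3ccc(Br)cc3)O[C@H:1]1[CH:2]=[CH:6]2`

The bonds that have to break are C9-C6 and C1-C2, in this reaction: `FC(F)(F)[C:8]1=[C:3](C(F)(F)F)[C@:9]2(c3ccc(Br)cc3)O[C@H:1]1[CH:2]=[CH:6]2>>FC(F)(F)[c:8]1[c:3](C(F)(F)F)[c:9](-c2ccc(Br)cc2)o[cH:1]1.[CH:6]#[CH:2]`. As drawn, from left to right, this step is a retro-Diels-Alder loss of an alkyne from a 7-oxanorbornadiene to a furan.

The reactant is a bridged bicycle: a six-membered carbon ring made of C1, C2, C6, C9, C3 and C8, with one oxygen spanning C1 and C9. As drawn, it has two carbon-carbon double bonds, C3-C8 and C2-C6. Two molecules stand on the product side. One is a furan, whose five-membered ring holds the oxygen, C1, C8, C3 and C9. The other is acetylene, made of C2 and C6 with one hydrogen on each. No two atoms that are unconnected in the reactant end up bonded in a product, so everything new on the product side lies in links that already exist. C2-C6 rises to a triple bond. With the furan written in localised bonds, C9-C3 rises to a double bond, C8-C1 rises to a double bond, and C3-C8 drops to a single bond. The two bridgeheads differ: C9 carries a para-bromophenyl group, and C1 carries a hydrogen. C3 and C8 each carry a trifluoromethyl group. In the furan, the para-bromophenyl group stands on a carbon next to the oxygen, and the hydrogen from C1 stands on the other such carbon.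

For both reaction energies the reactant side's energy is taken off the product side's: a difference between the separate, relaxed molecules of the two sides; the level is B3LYP-D3(BJ)/def2-SVP in the gas phase, for geometries and harmonic frequencies too; throughout this class one molecule becomes two; each species counts as an ideal gas at 1 atm, 298.15 K. This step has an electronic reaction energy of 11.9 kcal/mol; in free energy it stands at -2.2 kcal/mol: a correction of -14.1 kcal/mol. One molecule ends as two, so vibration has turned into free motion: the entropy term alone comes to -11.7 kcal/mol; beside the entropy term stands -2.4 kcal/mol of zero-point energy and thermal enthalpy. For the 8,144 computed steps of whatever class in which one molecule becomes two, the largest with 24 non-hydrogen atoms, the median correction is -15.1 kcal/mol, four in five from -17.1 kcal/mol to -13.3 kcal/mol; where no class is known, take 15.1 kcal/mol off the electronic reaction energy and keep a margin of 2.0 kcal/mol. The margin is too narrow for some kinds of splitting, though, which take off about 18 kcal/mol. In this class by itself 242 steps are counted: a median correction of -15.6 kcal/mol, with four in five from -17.3 kcal/mol to -14.8 kcal/mol; the step told here stands over that range. The finer rule puts the reaction energy in free energy of a further step of the class at its electronic reaction energy less 15.6 kcal/mol, margin 1.7 kcal/mol (how far that range reaches from its median); both margins are on the correction between the two kinds of energy, neither on the level's own error. On this step, by the count of molecules alone, 11.9 kcal/mol less 15.1 kcal/mol gives -3.2 kcal/mol, 1.0 kcal/mol from the computed -2.2 kcal/mol: inside the count's margin of 2.0 kcal/mol. The class's rule yields 11.9 kcal/mol less 15.6 kcal/mol, that is -3.7 kcal/mol, and leaves 1.5 kcal/mol to the computed -2.2 kcal/mol: inside the class's margin of 1.7 kcal/mol; of the two the rule by the count of molecules lands nearer; since the class's margin is the longer side of the class's range, a step beyond the end nearer the median can still lie inside that margin.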